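`Br[C:8]#[CH:2].Br[B:3](Br)[Br:4]`

Study note, groups first, straight off the drawing. The alkyne carbon C8 carries a bromine and its partner C2 carries a hydrogen, while the boron B3 carries three bromines, one of them labelled Br4. The reaction as drawn: `Br[C:8]#[CH:2].Br[B:3](Br)[Br:4]>>Br/[C:8](=[CH:2]/[Br:4])[B:3](Br)Br`. As drawn, from left to right, this step is a haloboration of an alkyne, boron and the halogen adding to one side over four centres. On the left stand two separate molecules: bromoacetylene, `[CH:2]#[C:8]Br`, a terminal alkyne, and boron tribromide, `Br[B:3](Br)[Br:4]`. On the right stands one molecule, `[Br:4]/[CH:2]=[C:8](/Br)[B:3](Br)Br`, an alkene with a dibromoboryl group and a bromine on C8, and with a hydrogen and Br4 on C2. Two bonds form: C8-B3 and C2-Br4. One bond breaks: B3-Br4. Boron ends up on the bromine-bearing carbon, and Br4 ends up on the hydrogen-bearing carbon. C8-C2 is drawn triple on the left and double on the right. The drawing puts B3 and Br4 on the same side of that double bond. Both reaction energies are differences between the separate, relaxed molecules of the two sides, product side less reactant side; the class is one in which two molecules become one; energies, geometries and harmonic frequencies alike come from B3LYP-D3(BJ)/def2-SVP, gas phase. For this step the calculation gives a reaction energy of -30.5 kcal/mol in electronic energy and of -28.4 kcal/mol with zero-point energy: its correction is +2.1 kcal/mol. Every vibration keeps some energy even at absolute zero, its zero-point energy; two molecules end as one, so free motion has turned into further vibrations, and the product side holds more zero-point energy. Leaving the class aside and counting all 22,029 computed steps in which two molecules become one, none larger than 28 non-hydrogen atoms, the median of the corrections is +4.5 kcal/mol and four in five fall between +3.4 kcal/mol and +5.6 kcal/mol; where no class is known, add 4.5 kcal/mol to the electronic reaction energy and keep a margin of 1.1 kcal/mol. That count is mostly of cycloadditions, though, and a whole class of any kind can lie outside its margin. In this one class 62 steps are counted: median correction +2.7 kcal/mol, four fifths of them between +2.4 kcal/mol and +3.1 kcal/mol; the step told here stands under that range. The reaction energy with zero-point energy of a further step of this class is estimated by its electronic reaction energy plus 2.7 kcal/mol, the margin being 0.4 kcal/mol, that range's farthest reach from its median; the two margins come from how far the corrections scatter; the error of the level itself is in neither. The coarser rule, worked on this step, gives -26.0 kcal/mol where the calculation has -28.4 kcal/mol: 2.4 kcal/mol apart, outside the coarser rule's margin of 1.1 kcal/mol. The class's rule on this step: -30.5 kcal/mol plus 2.7 kcal/mol gives -27.8 kcal/mol, 0.6 kcal/mol from the computed -28.4 kcal/mol, outside the class's margin of 0.4 kcal/mol; on this step the class's rule is the closer of the two.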